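`Clc1ccc(CSc2n[c:6](c(c(n2)CC)C#N)[O-:1])cc1.[Br:7][CH2:2]C=C`

The bonds at issue are O1-C2 and C2-Br7, and both stand in the step as drawn: `Clc1ccc(CSc2n[c:6](c(c(n2)CC)C#N)[O-:1])cc1.[Br:7][CH2:2]C=C>>C(C)c1nc(SCc2ccc(Cl)cc2)n[c:6]([O:1][CH2:2]C=C)c1C#N.[Br-:7]`. O1-C2 is the new bond, joining the oxygen of the substrate to the methylene carbon of the allyl bromide. C2-Br7 breaks, and bromide is the second product. In the substrate O1 carries the formal negative charge; in the products Br7 carries it. The ring of the substrate has six atoms, two of them nitrogen. The drawing shows a halide displacement at carbon by an aryloxide.

How high is the saddle point between these two sides? Which kind of energy does that number carry, and from which zero is it counted? For a first number, the zero is the separated molecules, in gas-phase electronic energy, unless said otherwise. The origin of energies and structures is OrbMol v2, a neural network potential. On that footing the calculation assigns the step a barrier that comes to 4.7 kcal/mol above the isolated molecules, in electronic energy. The barrier belongs to a single initial conformer.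

What becomes of this number when the bare electronic energy gives way to another kind of energy? Free energy (low modes after Grimme, at 298 K and 1 atm) instead of electronic energy raises the barrier measured from the separate molecules by 14.1 kcal/mol. The same saddle point then stands at a barrier that comes to 18.8 kcal/mol above the separated molecules, in free energy. The treatment of the soft modes named there places the entropy of each vibration between that of a harmonic oscillator and that of a free rotor, the softer the vibration the closer to the rotor, while zero-point energy and enthalpy stay harmonic.

From where is the count made? Two partners offer two zeros: the molecules apart, and the minimum that they form with each other on the reactant side. Counting from the two partners' complex instead of the separate molecules puts 11.3 kcal/mol on the electronic barrier. Taken from that second zero, this step shows a barrier that comes to 16.0 kcal/mol above the complex of both partners, in electronic energy. In free energy, the same zero gives a barrier that comes to 16.6 kcal/mol above the complex of both partners, in free energy. The potential stands in for ωB97M-V/def2-TZVPD.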